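The ring of atoms in which the bonds change belongs to the saddle point of `[H]/N=[C:4](/OC)[O:6][CH:8]=O>>[H]/N=[CH:4]/OC.O=[C:8]=[O:6]`, and it holds four atoms: C4, O6, C8 and H8. Sorted by what happens to the bonds, this step stands with steps that start from one molecule, from two public data sets, recomputed at one level, in which likewise a carbon-hydrogen bond forms, a carbon-hydrogen bond breaks, a carbon-oxygen bond breaks and a carbon-oxygen single bond becomes a double bond. The sorting looks at the changing bonds and at which of them share an atom, at nothing beyond in the molecule; the members hold up to 9 non-hydrogen atoms.

The starting material `[H]/N=[C:4](/OC)[O:6][CH:8]=O` is one open-chain molecule, drawn neutral, as are both products. C4 carries a double bond to a nitrogen that bears one hydrogen, a methoxy group, and O6, which makes two oxygens on C4 in the reactant. O6 bears nothing beyond its two single bonds, one to C4 and one to C8. C8 is the carbon of a formate group: besides O6 it holds H8 and a doubly bonded oxygen. H8 is the one hydrogen on C8, and in the reactant it stands three bonds away from C4, along the chain through C8 and O6. Four bonds change in this step. C8-H8 breaks and C4-H8 forms, a new carbon-hydrogen bond. C4-O6 breaks, and C8-O6 rises to a double bond. Two molecules come out of the one: `[H]/N=[CH:4]/OC`, in which C4 now bears the former H8 where O6 stood, and carbon dioxide, `O=[C:8]=[O:6]`, in which C8 is doubly bonded to both of its oxygens.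

In this class one molecule passes through the saddle point; its barriers here are measured from the minimum at the reactant end of the path, at B3LYP-D3(BJ)/def2-SVP, on that level's own geometries and harmonic frequencies, the gas ideal at 1 atm, 298.15 K. The Gibbs free energy of activation is the electronic barrier plus the changes in zero-point energy and thermal enthalpy, plus the entropy term, which is minus the temperature times the change in entropy. A correction of -3.6 kcal/mol leads from this step's barrier of 55.7 kcal/mol in electronic energy to 52.1 kcal/mol in free energy. -0.1 kcal/mol is the entropy term by itself: translation and nearly all rotation of the single molecule carry through to the saddle point unchanged. 63 of this class's steps give a median correction of -4.1 kcal/mol; their middle four fifths span -5.7 kcal/mol to -2.8 kcal/mol; the step told here lies inside that range. Taking 4.1 kcal/mol off the electronic barrier of each of these steps gave the one in free energy to within 1.6 kcal/mol in at least four cases in five: the margin to keep. Checked on this step itself: 51.6 kcal/mol from the rule, 52.1 kcal/mol from the calculation, a distance of 0.5 kcal/mol, inside the margin.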